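Start with a triazole ring that carries a thione sulfur, joined by a single carbon-carbon bond to a pyrazole ring: `n1(-c2ccccc2)[cH:6][c:3](-[c:7]2[n:8][nH]c([n:5]2[CH2:2]C=C)=S)[c:4](n1)-c1ccc(cc1)OC`, molecule A. Around C7-C3 of molecule A, N5 bears a methylene carbon, N8 is bare, C4 bears an aryl ring and C6 bears a hydrogen. Look at what those groups are: the methylene carbon on N5 belongs to an allyl group, the aryl ring on C4 is a methoxyphenyl ring, and a phenyl ring sits on the nitrogen bonded to C6.

Next comes an isoquinolone, a benzene ring fused to a pyridone ring, and a single bond carries a second benzene ring off it: `c1c2c([n:17]([CH2:15]C=C)[c:13](-[c:16]3[cH:12]cc(c[c:11]3[CH:10]=O)OC)[cH:9]c2ccc1)=O`, molecule B. Next to the axis of molecule B, C11 bears an acyl carbon, C12 bears a hydrogen, N17 bears a methylene carbon and C9 bears a hydrogen. You can read C10 as an aldehyde carbon, N17 again holds an allyl group, and a methoxy group sits on the carbon opposite C16.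

Last, a pyrrole ring is joined through its nitrogen to one benzene ring of a biphenyl: `C1N([CH2:18][c:26]2cc[cH:22][n:24]2-[c:21]2[c:25](ccc[cH:23]2)-[c:19]2ccccc2)CCN(C1)c1c(cccc1)OC`, molecule C. Next to the axis of molecule C, C25 bears an aryl ring, C23 bears a hydrogen, C26 bears a methylene carbon and C22 bears a hydrogen. The aryl ring on C25 is a phenyl ring, attached by C25-C19, and the methylene carbon on C26 leads to a piperazine ring whose far nitrogen holds a methoxyphenyl ring.

Each shows a rotation around the bond linking two aromatic rings, through the flat form. Keep your eye on the axis in each drawing and on the atoms beside it. The energies and coordinates are those of a neural network potential, OrbMol v2. How do the barriers rank? You find out by walking each molecule over the top, and you begin by naming the atoms that meet there.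

What passes what in the first drawing? In the flat form of molecule A N5 lines up with C6, and N8 with C4. The twist about C7-C3 of molecule A goes from about 60° in the form it leaves to 5° at the saddle point and to about 75° in the form it reaches. At the saddle point, where N5 of molecule A meets C6, H2···H6 is down to 2.09 Å.

And in the second? At the saddle point N17 of molecule B faces C12 and C9 faces C11. The twist about C13-C16 of molecule B goes from about 80° in the form it leaves to 3° in the transition structure and to about 85° in the form it reaches. On the edge where N17 of molecule B faces C12, the closest contact at the transition state is H15···H12 at 2.07 Å. C11-C10 of molecule B turns as well on the way.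

And in the third? Going through the plane brings C26 of molecule C past C23 and C22 past C25. At the saddle point the angle between the two ring planes of molecule C comes to 2°; it is about 65° in the form it leaves and about 65° in the form it reaches. Where C26 of molecule C passes C23, H18···H23 closes to 1.94 Å at the saddle point. A turn about C25-C19 of molecule C comes with the motion.

The potential imitates ωB97M-V in def2-TZVPD. Now for the energies. Values are gas-phase electronic energy, measured from the first minimum. You read a barrier of 5.7 kcal/mol for molecule A, and the second minimum of molecule A sits 2.5 kcal/mol above the first. One starting conformer of each molecule was followed. Then comes a barrier of 14.8 kcal/mol for molecule C; the second minimum of molecule C sits 1.0 kcal/mol above the first. The last figure gives a climb of 20.9 kcal/mol to the saddle point for molecule B, and the end of molecule B lies at 0.0 kcal/mol against the start, which counts as level. A single saddle point was computed for each molecule, and more may exist. Now you have the answer to your question. From the lowest barrier to the highest the order is molecule A, molecule C, molecule B. Read that list with the three drawings beside you. These are different molecules, so a gap in barrier need not come from the axis alone.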